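I start at the reactant end of the path, with the two molecules as drawn: `CC[C:2]#[N+:9][N-:7]C.C[Si](C)(C)[C:6]#[CH:4]>>CC[c:2]1[n:9][n:7](C)[c:6]([Si](C)(C)C)[cH:4]1`. I take the left partner atom by atom. It is `CC[C:2]#[N+:9][N-:7]C`. C2 carries an ethyl group and is drawn with a triple bond to N9. N9 bears a formal positive charge. N7 is joined to N9, bears a formal negative charge and carries a methyl group. So the chain runs through three atoms, and its two ends are C2 and N7.

Now the right partner, `C[Si](C)(C)[C:6]#[CH:4]`. C6 carries the trimethylsilyl group. C4 carries a hydrogen. C4-C6 is drawn as a triple bond.

Now the product side, `CC[c:2]1[n:9][n:7](C)[c:6]([Si](C)(C)C)[cH:4]1`. The product holds a five-membered ring. I walk round it: C2, N9, N7, C6, C4, and back to C2. The ethyl group stays on C2, the methyl group on N7, the trimethylsilyl group on C6 and the hydrogen on C4. I compare the two sides. C2-C4 forms. N7-C6 forms. Those are the two new bonds. So the carbon with the trimethylsilyl group ends up next to the nitrogen with the methyl group. C2-N9 and C4-C6 are drawn as triple bonds in the reactants, and in the product both are ring bonds. Both formal charges of the left partner are gone in the product.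

The step drawn here, read from left to right, is a 1,3-dipolar cycloaddition of a nitrile imine to an alkyne.

From here I need numbers. What follows is electronic energy at B3LYP-D3(BJ)/def2-SVP in the gas phase, with each barrier counted from the complex of the two partners, wherever nothing else is named. The bond orders are of Wiberg's kind, in the IAO basis.

Where does the transition state lie? The transition state lies at 17% of the stretch of the path in which the bonds change.

I read C2-C4 and N7-C6 there. Once 17% of the stretch of the path in which the bonds change lies behind, the electronic energy at B3LYP-D3(BJ)/def2-SVP in the gas phase has come to 8.7 kcal/mol above the complex of the two partners; C2-C4 measures 2.21 Å (bond order 0.25), N7-C6 measures 2.70 Å (0.14).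

How high is the barrier? The calculation finds a barrier that comes to 8.7 kcal/mol above the complex of the two partners, in electronic energy at B3LYP-D3(BJ)/def2-SVP in the gas phase. Beside it stands a barrier that comes to 10.9 kcal/mol above the complex of the two partners, in electronic energy at ωB97M-V/def2-TZVP//B3LYP-D3(BJ)/def2-SVP in the gas phase.

How far have the two forming bonds changed at the transition state? The two forming bonds have made 15% of their change in bond order at the transition state, on average: by that measure (under 40% early, over 60% late) it is early; where it lies on the way, in per cent of the stretch, is another measure.

Do C2-C4 and N7-C6 change together or one after the other? Along the path C2-C4 changes before N7-C6.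

At what point of the stretch is each of them half changed? C2-C4 is half changed at 35% of the stretch of the path in which the bonds change, and N7-C6 is half changed at 61% of that stretch.

The path has a single stage.

I read C2-C4 and N7-C6 once again. Once 97% of the stretch of the path in which the bonds change lies behind, the electronic energy at B3LYP-D3(BJ)/def2-SVP in the gas phase has come to 74.8 kcal/mol below the complex of the two partners; C2-C4 measures 1.43 Å (bond order 1.26), N7-C6 measures 1.51 Å (1.15). The path goes on beyond the point at 97% of that stretch: the energy there is still 23.7 kcal/mol above the minimum at the product end of the path. In the calculation, the step has a -98.5 kcal/mol reaction energy between the minima at the two ends of the path, in electronic energy at B3LYP-D3(BJ)/def2-SVP in the gas phase.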